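Question: for the rearrangement `[H]/[N:5]=[CH:8]/[CH:2]1C[CH:7]1[CH2:9]C>>C/[CH:9]=[CH:7]\C/[CH:2]=[CH:8]/[NH2:5]`, what does a forecast made from the structures alone say about the barrier, the lengths of the changing bonds and the position of the transition state, and what does the calculation give on each item?

The forecaster could see the two drawn structures, the bonds that change, the level and the medium; it saw no computed number. The reactant `[H]/[N:5]=[CH:8]/[CH:2]1C[CH:7]1[CH2:9]C` carries an imine group on one carbon of a three-membered ring and an ethyl group on the neighbouring ring carbon. In the product `C/[CH:9]=[CH:7]\C/[CH:2]=[CH:8]/[NH2:5]` the ring is gone. Read off the drawings, the ring bond C2-C7 breaks, C9-H9 breaks, and N5-H9 forms. C7-C9 rises to a double bond, C8-C2 rises to a double bond, and N5-C8 drops to a single bond. The reacting atoms form a ring of six atoms at the saddle point.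

The forecaster reasoned that the ring bond would be weak and would open readily toward the imine group. It thought the imine nitrogen a better acceptor for the hydrogen than an alkene carbon would be, so it expected a barrier somewhat below that of an all-carbon analogue. The forecaster argued that the opening of the ring bond would be coupled to the hydrogen shift, so that this bond should be stretched but still some way from broken at the saddle point. The hydrogen was expected to lie roughly midway between its two partners, and the new bond to nitrogen should then be somewhat longer than in the product. The forecaster judged that breaking and forming would be about equally advanced, so it guessed a central transition state.

Now the computed geometry, beginning with the hydrogen. The optimised saddle point has N5-H9 measuring 1.24 Å at the transition state, and the same bond ends as N5-H9 measuring 1.02 Å at the product end of the path. On this distance, the blind forecast of 1.35 Å for N5-H9 at the transition state was 0.11 Å too long, which counts as a hit. The bond that gives up the hydrogen starts as C9-H9 measuring 1.10 Å at the reactant end of the path and is found as C9-H9 measuring 1.52 Å at the transition state. The ring bond comes next: the path begins with C2-C7 measuring 1.53 Å at the reactant end of the path and passes through C2-C7 measuring 1.85 Å at the transition state. The forecast of 2.10 Å for C2-C7 was 0.25 Å too long. The saddle point has a single imaginary frequency of 1202i cm-1; in that motion C9-H9 makes up 55% of the stretching of the three forming and breaking bonds in the imaginary mode, and N5-H9 makes up 44% of the stretching of the three forming and breaking bonds in the imaginary mode.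

The next question is the height of the saddle point. As a convention, energies are given in electronic energy at M06-2X/def2-TZVP//B3LYP-D3(BJ)/def2-SVP in the gas phase, unless something else is named, and a barrier is counted from the minimum at the reactant end of the path. The climb comes out as a barrier of 49.6 kcal/mol in electronic energy above the minimum at the reactant end of the path at M06-2X/def2-TZVP//B3LYP-D3(BJ)/def2-SVP in the gas phase. For the barrier, the blind forecast of 32.0 kcal/mol for the barrier in electronic energy above the minimum at the reactant end of the path at M06-2X/def2-TZVP//B3LYP-D3(BJ)/def2-SVP in the gas phase was 17.6 kcal/mol too low. Across the whole step the calculation finds a -1.7 kcal/mol reaction energy in electronic energy between the minima at the two ends of the path at M06-2X/def2-TZVP//B3LYP-D3(BJ)/def2-SVP in the gas phase.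

What remains is how far each bond has come at the saddle point. Here by bond order is meant the Wiberg bond order in the IAO basis, by charge the IAO charge, at B3LYP-D3(BJ)/def2-SVP. For the hydrogen transfer, C9-H9 stands at 62% of its change in bond order at the transition state, and N5-H9 stands at 60% of its change in bond order. For the ring bond, C2-C7 stands at 45% of its change in bond order. On average the three forming and breaking bonds stand at 56% of their change in bond order. As to where the saddle point lies on the path, the blind forecast that the transition state would be central holds: the transition state is central.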